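`C[C@:6](c1ccccc1)([CH3:3])[O:4][CH:2]=[O:1]`

Note to self: read the drawing before touching any energies. On C6 sit a methyl group, a phenyl group, the methyl carbon C3 and the ester oxygen O4. C3 carries the hydrogen H3, O4 is joined to the formyl carbon C2, and C2 holds the carbonyl oxygen O1. Drawn out, the step is `C[C@:6](c1ccccc1)([CH3:3])[O:4][CH:2]=[O:1]>>C[C:6](c1ccccc1)=[CH2:3].[O:4]=[CH:2][OH:1]`.

The step drawn here, read from left to right, is an ester pyrolysis (syn elimination of an acid from a carboxylic or carbonic ester).

From the drawing, H3-O1 forms, while H3-C3 and C6-O4 break. C3-C6 rises to a double bond, O4-C2 rises to a double bond, and C2-O1 drops to a single bond. Traced round, O1, C2, O4, C6, C3 and H3 make a ring of six atoms at the transition state.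

From these groups one would expect C6-O4 to be the weak point, with positive character forming on C6 stabilised by the phenyl and methyl groups. The forecaster reasoned that C6-O4 would change before H3-O1, and it thought the hydrogen would move to O1 relatively late. It reasoned that both changes would belong to one event, so the path should run in one stage through a single transition state. The forecaster argued that the groups on C6 should ease the barrier, but it thought that breaking H3-C3 would still cost energy. It guessed a value for the barrier from that balance. The forecaster judged that the transition state would be central.

Now the path itself, from the reactant end. Unless something else is named, an energy here is an electronic energy at B3LYP-D3(BJ)/def2-SVP in the gas phase, and a barrier is counted from the minimum at the reactant end of the path. Bond orders are Wiberg bond orders in the IAO basis.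

Start with C6-O4 and H3-O1: 23% into the stretch of the path in which the bonds change, the electronic energy at B3LYP-D3(BJ)/def2-SVP in the gas phase stands at 19.6 kcal/mol above the minimum at the reactant end of the path; H3-O1 is 1.90 Å long (bond order 0.04), H3-C3 is 1.09 Å long (0.89), C6-O4 is 1.86 Å long (0.63).

Where does the transition state lie? The transition state lies at 70% of the stretch of the path in which the bonds change. On the placing of that saddle point, the blind forecast that the transition state would be central holds: judged by how far the bond changes have come at the transition state, 51% on average (under 40% early, over 60% late), the transition state is central; the per cent of the stretch says where it lies on the way, which is another measure.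

How high is it? The calculation gives a barrier of 41.1 kcal/mol in electronic energy above the minimum at the reactant end of the path at ωB97M-V/def2-TZVP//B3LYP-D3(BJ)/def2-SVP in the gas phase. Beside it stands a barrier of 35.4 kcal/mol in electronic energy above the minimum at the reactant end of the path at B3LYP-D3(BJ)/def2-SVP in the gas phase. The blind forecast of 38.0 kcal/mol for the barrier in electronic energy above the minimum at the reactant end of the path at B3LYP-D3(BJ)/def2-SVP in the gas phase came out 2.6 kcal/mol too high.

Do the bonds on H3 change together or one after the other? Along the path H3-C3 and H3-O1 change together. The sequence of C6-O4 and H3-O1: the blind forecast that C6-O4 would change before H3-O1 along the path has the numbers leaning in its favour: they put C6-O4 ahead, though not by enough on every measure for a firm call. The forecast that the path would run in one stage holds: along the path the bonds change in one stage.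

Now back to H3, between C3 and O1: 96% into the stretch of the path in which the bonds change, the electronic energy at B3LYP-D3(BJ)/def2-SVP in the gas phase stands at 18.3 kcal/mol above the minimum at the reactant end of the path; H3-O1 is 1.00 Å long (bond order 0.73), H3-C3 is 1.74 Å long (0.10), C6-O4 is 2.40 Å long (0.02).

At 96% of that stretch the path is not yet at its end: the energy there lies 13.0 kcal/mol above the minimum at the product end of the path. The step has a reaction energy in electronic energy between the minima at the two ends of the path at B3LYP-D3(BJ)/def2-SVP in the gas phase that comes to 5.3 kcal/mol.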